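The reactant `C[C@H:2]1[CH2:1][O:4]C=N1` is a ring of five atoms. C1 is a ring methylene carbon joined to the ring oxygen O4 and to C2. C2 carries a methyl group, one hydrogen and the ring nitrogen, which is doubly bonded to the carbon that sits between nitrogen and O4. H1 is one of the hydrogens on C1.

What has to happen? The labelled reaction is `C[C@@H:2]1N=C[O:4][CH2:1]1>>C[CH2:2]/N=C\[O+:4]=[CH-:1]`. C2-C1 breaks, so the ring opens. C1-H1 breaks and C2-H1 forms, so the hydrogen moves to the neighbouring carbon. In the product `[CH-:1]=[O+:4]/C=N\[CH2:2]C` C2 is the methylene of an ethyl group on nitrogen, and C1 is drawn with a negative formal charge, doubly bonded to a positively charged O4. The three reacting atoms C1, C2 and H1 form a ring of three in the transition state.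

What would one expect from the structures alone? The forecaster reasoned that nothing in the molecule supports the charge-separated end of the product. It thought that the product should therefore lie high in energy, and that the transition state should look like it and come late. The forecaster argued that the loss of a carbon-carbon and a carbon-hydrogen bond in the same step should cost a great deal, and that the poor product should add a penalty.

On the sequence, the forecaster held that the ring bond would have to stretch before the hydrogen could move. It reasoned that C1-H1 would therefore loosen before C2-H1 was made. The forecaster pictured a ring-stretching stage and then a hydrogen-transfer stage, so it expected two stages through one transition state.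

Two conventions are needed for the walk along the path. For the energies, barriers are counted from the minimum at the reactant end of the path; unless something else is named they are given in electronic energy, in the gas phase, at B3LYP-D3(BJ)/def2-SVP. For the bonds, by bond order is meant the Wiberg bond order in the IAO basis.

Where do the three atoms stand at the start of the stretch? The things to look at are the gap between the two ring carbons and the position of H1 on C1: 2% into the stretch of the path in which the bonds change, the electronic energy at B3LYP-D3(BJ)/def2-SVP in the gas phase stands at 38.3 kcal/mol above the minimum at the reactant end of the path; C2-H1 is 2.49 Å long (bond order 0.00), C1-H1 is 1.09 Å long (0.95), C2-C1 is 2.10 Å long (0.82).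

Where does the top of the path lie? The calculation finds that the transition state comes at 57% of the stretch of the path in which the bonds change. On its position, the blind forecast that the transition state would be late holds: judged by how far the bond changes have come, the transition state is late.

How high is that top? The calculation gives a barrier of 85.4 kcal/mol in electronic energy above the minimum at the reactant end of the path at B3LYP-D3(BJ)/def2-SVP in the gas phase. On the same geometries it gives a barrier of 88.8 kcal/mol in electronic energy above the minimum at the reactant end of the path at ωB97M-V/def2-TZVP//B3LYP-D3(BJ)/def2-SVP in the gas phase. Against the estimate, the blind forecast of 68.0 kcal/mol for the barrier in electronic energy above the minimum at the reactant end of the path at B3LYP-D3(BJ)/def2-SVP in the gas phase came out 17.4 kcal/mol too low.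

Do the two bonds to the hydrogen change one after the other? On that question, the blind forecast that C1-H1 would change before C2-H1 along the path stays open: the calculation does not settle it. As to the course of the whole path, the forecast that the path would run in two stages does not hold: the path runs in one stage.

What remains is the product end. The things to look at there are the carbon that holds H1 and the distance between the two former ring neighbours: 98% into the stretch of the path in which the bonds change, the electronic energy at B3LYP-D3(BJ)/def2-SVP in the gas phase stands at 82.7 kcal/mol above the minimum at the reactant end of the path; C2-H1 is 1.12 Å long (bond order 0.87), C1-H1 is 1.96 Å long (0.07), C2-C1 is 2.77 Å long (0.05).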